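`C[CH2:8][N:3]1[CH2:4][CH2:2][CH:1]([N:7](Cc2ccc(Br)cc2)C(=O)NCc2ccc(F)cc2)[CH2:5][CH2:6]1`

I start with the rings. A saturated piperidine ring sits at the centre, and a pair of benzene rings lies outside it. Neither benzene ring touches the piperidine directly. A urea nitrogen, N7, hangs on C1, and a methylene links N7 to the ring bearing bromine. The carbonyl on N7 leads through another nitrogen and another methylene to the ring bearing fluorine. Here is the whole molecule: `C[CH2:8][N:3]1[CH2:4][CH2:2][CH:1]([N:7](Cc2ccc(Br)cc2)C(=O)NCc2ccc(F)cc2)[CH2:5][CH2:6]1`.

The source of geometries and energies is the neural network potential OrbMol v2.

I ask what moves. The moving part is the ring itself, the chain C4-C2-C1-C5-C6-N3, with N3 bonded back to C4. The long arms on N7 ride along as passengers.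

No bond forms or breaks: this is a piperidine ring leaving its chair.

I look at the ring atoms that carry something. C1 and N3 sit opposite each other across the ring. C1 holds N7 with its whole urea and both benzene rings. N3 holds an ethyl group through C8. The other ring atoms are plain methylenes.

The drawing leaves me with questions. Which way do the groups on C1 and N3 point at the start? What form does the ring reach? Does N3 change its shape on the way? How deep does the pucker go? How high is the barrier?

I take the shape before the energies. In the chair, N7 on C1 is equatorial and C8 on N3 is axial. The path starts from this chair, which need not be the lower one. From the chair the ring goes over to a boat-like form. The sum of the three bond angles at N3 goes from about 335° in the chair to 340° at the top and to about 340° in the boat-like form. In the chair the ring's puckering amplitude is 0.55 Å, at the top 0.56 Å, in the boat-like form 0.76 Å.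

Now I turn to the energies.

Read electronic energy, gas phase, counted from the first minimum.

I find a climb of 11.3 kcal/mol to the saddle point.

Only one starting conformer was followed.

I remember where the figures come from.

The potential's training target was ωB97M-V/def2-TZVPD, which it reproduces approximately.

I write down the end point of the step. The second minimum sits 5.1 kcal/mol above the first. I also note a return barrier of 6.2 kcal/mol.

The step stops short of the other chair, which was not computed.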